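`F/[CH:6]=[CH:8]\[CH:4]=[CH:3]/[CH:5]=[CH2:7]`

C7-C6 is the one bond that has to be made in `F/[CH:6]=[CH:8]\[CH:4]=[CH:3]/[CH:5]=[CH2:7]>>F[C@@H:6]1[CH2:7][CH:5]=[CH:3][CH:4]=[CH:8]1`; the remaining five changes, at C8-C6, C3-C4, C7-C5, C4-C8 and C5-C3, are changes of bond order between atoms that stay bonded to each other. The step drawn here, read from left to right, is a 6 pi electrocyclic ring closure. The reactant `[CH2:7]=[CH:5]/[CH:3]=[CH:4]\[CH:8]=[CH:6]/F` is an open chain of six carbon atoms, a fluorinated hexatriene, in which three carbon-carbon double bonds alternate with two single bonds. Read from the fluorine end, the chain runs C6, C8, C4, C3, C5, C7. Its double bonds are C8-C6, C3-C4 and C7-C5, and its single bonds are C4-C8 and C5-C3. C6, at one end, bears the fluorine atom and one hydrogen. C7, at the other end, is a methylene end with two hydrogens. C8, C4, C3 and C5 each bear one hydrogen, and the chain carries no further substituent. As drawn, the fluorine atom and C4 stand cis across C8-C6, and C8 and C5 stand cis across the central C3-C4. Both sides of the reaction hold the same six carbon atoms, seven hydrogen atoms and one fluorine atom, and each carbon keeps the hydrogens it starts with. The carbon-fluorine bond stays in place on C6. C7-C6 forms between the two chain ends, and a ring closes. C8-C6, C3-C4 and C7-C5 each drop to a single bond, while C4-C8 and C5-C3 each rise to a double bond. The product `F[C@H:6]1[CH:8]=[CH:4][CH:3]=[CH:5][CH2:7]1` is a fluorocyclohexadiene with a new six-membered carbon ring, in which C6 is now a stereocentre, drawn with one defined configuration, bearing fluorine, hydrogen and two ring carbons, and C7 is a ring methylene group. Counted from the reactant at its lowest located minimum; in this class one molecule passes through the saddle point; all at B3LYP-D3(BJ)/def2-SVP, geometries and harmonic frequencies too, as an ideal gas at 298.15 K and 1 atm. A Gibbs free energy of activation adds to the electronic barrier the changes in zero-point energy, thermal enthalpy and, times minus the temperature, entropy. In electronic energy 31.3 kcal/mol, in free energy 32.3 kcal/mol: this reaction's correction comes to +1.0 kcal/mol. By itself the entropy term is +2.2 kcal/mol: on one molecule's way to the saddle point, translation and nearly all rotation stay as they were. Over 173 counted reactions of the class: a median of +0.8 kcal/mol, 0.0 kcal/mol to +1.3 kcal/mol for four in five; here it lies inside that range. What to try on a further reaction of the class: add 0.8 kcal/mol, allow a margin of 0.8 kcal/mol; at least four cases in five stayed inside that. This reaction's own sum, 32.1 kcal/mol, misses the computed 32.3 kcal/mol by 0.2 kcal/mol: inside the margin.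

How often such an estimate holds was counted on some computed cases of the class; for further cases it may hold less often.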